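`FC(F)[C:4]#[C:7][CH2:6][O:9][S:8]c1ccccc1`

C4-S8 and C6-O9 are the bonds at issue in `FC(F)[C:4]#[C:7][CH2:6][O:9][S:8]c1ccccc1>>FC(F)[C:4](=[C:7]=[CH2:6])[S@@:8](c1ccccc1)=[O:9]`.

As drawn, from left to right, this step is a [2,3]-sigmatropic rearrangement of a propargylic sulfenate to an allenyl sulfoxide.

What is the molecule on the left? It is an open chain that ends in a phenyl ring on S8. S8 is singly bonded to O9, O9 to the methylene carbon C6, and C6 to C7. C7 is triply bonded to C4, and C4 carries the difluoromethyl group.

What is the molecule on the right? C4 carries the difluoromethyl group and S8, and it is doubly bonded to C7. C7 is doubly bonded to C6, which is a terminal methylene end. S8 has three neighbours: the phenyl ring, C4 and O9. It is drawn as a stereocentre with a defined configuration.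

Which bonds are new and which are gone? C4-S8 forms and C6-O9 breaks. O9-S8 rises to a double bond, and so does C7-C6. C4-C7 is a triple bond on the left and a double bond on the right.

Which atoms take part? At the transition state, C4, C7, C6, O9 and S8 form a ring of five atoms.

The geometries come from B3LYP-D3(BJ)/def2-SVP and stay the same at both levels; a reaction energy is the difference between the reactant and the product, each at its lowest located minimum; electronic energies in the gas phase are used throughout.

The reaction energy of this step is -2.0 kcal/mol at M06-2X/def2-TZVP, -4.5 kcal/mol at ωB97M-V/def2-TZVP: the reaction energy shifts by -2.5 kcal/mol.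

For this class (138 counted steps), the median shift is -2.6 kcal/mol and eight of ten fall between -3.4 kcal/mol and -1.9 kcal/mol; this step is among those counted and lies inside that span.

As to a further step of the class, the estimate of the reaction energy at ωB97M-V/def2-TZVP is the value at M06-2X/def2-TZVP less 2.6 kcal/mol, with a margin of 0.8 kcal/mol, that span's farthest reach from its median; the margin is on the shift between the two levels alone, not on how accurate either level is.

This step by the rule: -2.0 kcal/mol less 2.6 kcal/mol comes to -4.6 kcal/mol; the value computed at ωB97M-V/def2-TZVP is -4.5 kcal/mol; the difference, 0.1 kcal/mol, is inside the margin; without the median shift the two values lie 2.5 kcal/mol apart.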